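The molecule `C/[N+:2]([CH2-:1])=[CH:3]\[C:5](C)=O` carries an acetyl group on C3, a methyl group on N2 and a bare methylene end at C1. The alkyne `FC[C:8]#[CH:4]` has a terminal C4, and on C8 it bears a methylene carbon with a fluorine attached. In `COCC[C:8]#[CH:4]` the same methylene carbon stands on C8, with a methoxymethyl group in place of the fluorine. The first molecule is common to both members, and the alkynes differ at this one position. The fluoro member is drawn as `C/[N+:2]([CH2-:1])=[CH:3]\[C:5](C)=O.FC[C:8]#[CH:4]>>C[N:2]1[CH2:1][C:8](CF)=[CH:4][C@H:3]1[C:5](C)=O`. Two new bonds form, C3-C4 and C1-C8, in the same step. The product holds a ring of five atoms. The varied group thus stands on the carbon next to C8, an atom that gains a bond, while C4 lies one atom further off.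

What does this exchange do to the barrier? Does its effect reach the bond at C8 alone, or also the bond at C4? Throughout, energies are given in electronic energy at ωB97M-V/def2-TZVP//B3LYP-D3(BJ)/def2-SVP in the gas phase and a barrier is counted from the separated molecules, unless something else is named. In the calculation, going from the methoxymethyl member to the fluoro member lowers the barrier in electronic energy above the separated molecules at ωB97M-V/def2-TZVP//B3LYP-D3(BJ)/def2-SVP in the gas phase by 5.3 kcal/mol, from 7.9 kcal/mol to 2.6 kcal/mol.

Now the two transition states, for which the charges are IAO charges and the bond orders are of Wiberg's kind, in the IAO basis, at B3LYP-D3(BJ)/def2-SVP. The bond to ask about next is C1-C8, the one that closes on the carbon beside the change. In the optimised structures, C1-C8 at the transition state of the methoxymethyl member, 2.30 Å, is shorter than that bond at the transition state of the fluoro member, 2.38 Å. The other new bond, C3-C4, joins the acetyl-bearing carbon to the terminal alkyne carbon. The two members are about the same in the C3-C4 distance, the charge on C3, the charge on C1 and the charge on C8, all at the transition state. How do the two distances stand within each structure? Here C1-C8 at the transition state of the methoxymethyl member, 2.30 Å, is shorter than C3-C4, 2.45 Å, and C3-C4 at the transition state of the fluoro member, 2.42 Å, is longer than C1-C8, 2.38 Å. How evenly do the two bonds change? Computed progress gives this answer for the methoxymethyl member: C1-C8 and C3-C4 are about equally far along at the transition state of the methoxymethyl member. For the fluoro member, C1-C8 and C3-C4 are about equally far along at the transition state of the fluoro member. As for the place on the path, the transition state is early in both members. Turning to the terminal alkyne carbon, the charge on C4 at the transition state of the methoxymethyl member, -0.26 e, is more negative than that at the transition state of the fluoro member, -0.23 e.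

Where does the step end? On the product side, the reaction energy in electronic energy between the separate, relaxed molecules of the two sides at ωB97M-V/def2-TZVP//B3LYP-D3(BJ)/def2-SVP in the gas phase for the fluoro member, -77.4 kcal/mol, is lower than that for the methoxymethyl member, -73.7 kcal/mol.

And the C1-C8 distance at the transition state beside the barrier?

In this pair the lower barrier in electronic energy above the separated molecules at ωB97M-V/def2-TZVP//B3LYP-D3(BJ)/def2-SVP in the gas phase goes with the longer C1-C8 distance at the transition state.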